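Here is today's step, and you should read it from left to right: `C1(Nc2c(cc(Cl)cc2)S(=O)(=O)N=1)N[C@H:9](C(C)(C)C)C.c1ccc2c(c1)C(=O)[N:1]([O:7])C2=O>>c1(Cl)ccc2c(S(=O)(N=C(N[C:9](C(C)(C)C)C)N2)=O)c1.[N:1]1(C(=O)c2ccccc2C1=O)[OH:7]`

What would you notice on seeing these structures? The forecaster thought that the electrophilic oxygen O7 should take H9 from C9 and leave a carbon radical beside the neutral hydroxy imide. The drawing shows a hydrogen atom transfer to the phthalimide N-oxyl radical. The forecaster had the drawings, the bonds that change, the method and what was asked, but no number.

How easily should that hydrogen come away? The forecaster reasoned that C9-H9 would be weakened by three features: the tertiary carbon, the neighbouring nitrogen lone pair and help from the methyl group. It also reasoned that the lone pair would be partly delocalised into the electron-poor ring, which would lessen that help. And what about the bond that replaces it? The forecaster thought the new oxygen-hydrogen bond would be only moderately strong because the imide would withdraw electrons, but that reason is mistaken, as the withdrawal in fact strengthens this bond. From these points the forecaster expected a step close to thermoneutral.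

What should you then say about the barrier? The forecaster expected some attraction between the two partners to be lost at the transition state, and that loss should raise the barrier. The forecaster judged that this point and the intrinsic barrier of this radical should give one figure for the barrier.

And the geometry? The forecaster reasoned that C9-H9 should be somewhat longer than H9-O7 at the saddle point because oxygen-hydrogen bonds should be intrinsically shorter.

Now for the calculation. Behind energies and geometries stands a neural network potential, OrbMol v2. The potential was fitted to ωB97M-V with def2-TZVPD. A small network taught on related steps at the potential's target DFT level corrected the electronic energies. Barriers are counted from the partners' complex, as gas-phase electronic energy.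

So how high is the step? The reaction faces a 22.1 kcal/mol barrier. The blind guess of 12.0 kcal/mol for the barrier proved 10.1 kcal/mol too low. Just one starting arrangement and conformer of the partners was followed.

Now look at the structures themselves. Take the phthalimide oxyl: the computation gives N1-O7 of length 1.25 Å in the path's first minimum, N1-O7 measuring 1.32 Å at the saddle point and N1-O7 measuring 1.36 Å at the end of the path.

What happens on the substrate? C9-H9 breaks in this step. The reactant shows a C9-H9 distance of 1.09 Å at the path's start, and the saddle point shows C9-H9 at 1.30 Å at the saddle point. The forecast of 1.30 Å for C9-H9 was right to the printed digit.

And on the oxygen? H9-O7 forms in this step. The product shows an H9-O7 separation of 0.98 Å at the end of the path, and the saddle point shows H9-O7 at 1.25 Å at the transition state. The forecast of 1.22 Å for H9-O7 proved 0.03 Å too short. The electronic energies hold no zero-point energy, and a hydrogen moves in this step. The drawing leaves out a hydrogen bond from the former H9 to an imine nitrogen, present at the end.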